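Student: If I quote a barrier for this proton shift, how does the number depend on the level at which it is evaluated?

Let us begin with the molecule as drawn, `C[N:6](C)[CH2:4]C#N`. N6 is a tertiary amine nitrogen carrying two methyl groups, and its third substituent is the carbon C4. That carbon bears a cyano group and the hydrogen H4. The migrating hydrogen therefore sits on the atom directly bonded to the nitrogen that receives it. In the step, C4-H4 breaks and N6-H4 forms, which leads to `C[NH+:6](C)[CH-:4]C#N`. In that structure N6 has four substituents and a formal positive charge, while C4, still attached to the cyano group, carries a formal negative charge. The two charges stand on neighbouring atoms.

The saddle point for this shift, and the minima on both sides of it, were optimised at B3LYP-D3(BJ)/def2-SVP in the gas phase. Every other level is a single-point evaluation on those same geometries. Two questions are then open. What does leaving the geometry's own level do to the barrier? And how high is the barrier at each of the levels?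

Before any energy, a word on the convention: barriers are counted from the minimum at the reactant end of the path; unless something else is named they are given in electronic energy, in the gas phase, at B3LYP-D3(BJ)/def2-SVP.

Take the shifts one at a time, in the order of the level names. For the M06-2X single points, in electronic energy in the gas phase, the change from B3LYP-D3(BJ)/def2-SVP to M06-2X/def2-TZVP//B3LYP-D3(BJ)/def2-SVP raises the barrier, counted from the minimum at the reactant end of the path, by 1.4 kcal/mol. For the remaining level, in electronic energy in the gas phase, the change from B3LYP-D3(BJ)/def2-SVP to ωB97M-V/def2-TZVP//B3LYP-D3(BJ)/def2-SVP raises the barrier, counted from the minimum at the reactant end of the path, by 1.7 kcal/mol.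

Now the barriers themselves, in the same order: on the geometries optimised at B3LYP-D3(BJ)/def2-SVP, the saddle point's and those of the minima on both sides, the barrier in electronic energy above the minimum at the reactant end of the path in the gas phase comes to 65.0 kcal/mol at B3LYP-D3(BJ)/def2-SVP, 66.4 kcal/mol at M06-2X/def2-TZVP and 66.8 kcal/mol at ωB97M-V/def2-TZVP.

You may also ask what separates the two minima in energy, the neutral amine and the charge-separated product. At the geometry's own level the calculation yields a reaction energy in electronic energy between the minima at the two ends of the path at B3LYP-D3(BJ)/def2-SVP in the gas phase that comes to 40.3 kcal/mol. Next comes a reaction energy in electronic energy between the minima at the two ends of the path at M06-2X/def2-TZVP//B3LYP-D3(BJ)/def2-SVP in the gas phase that comes to 39.3 kcal/mol. The third evaluation returns a reaction energy in electronic energy between the minima at the two ends of the path at ωB97M-V/def2-TZVP//B3LYP-D3(BJ)/def2-SVP in the gas phase that comes to 39.8 kcal/mol.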